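Look at the groups on the reacting atoms in this drawing: `CC[N:1]=[N+:9]=[N-:3].c1coc([C:2]#[CH:4])n1>>CC[n:1]1[n:9][n:3][c:2](-c2ncco2)[cH:4]1`. As drawn, from left to right, this step is a 1,3-dipolar cycloaddition of an azide to an alkyne. What do you have on the left? One molecule is ethyl azide, a chain of three nitrogens: N1 carries the ethyl group through its methylene carbon, N9 in the middle has a formal positive charge, and N3 at the end has a formal negative charge and no substituent. The other molecule is an alkyne with an oxazole ring at one end. That ring is joined to C2 through its carbon between the ring oxygen and the ring nitrogen, and C4, at the other end of the triple bond, carries one hydrogen. And on the right? You have one molecule, a triazole, whose ring of five atoms runs N1, N9, N3, C2, C4. On that ring, N1 bears the ethyl group, C2 bears the oxazole ring, C4 bears its hydrogen, and no atom has a formal charge. Which bonds are new? They are N1-C4 and N3-C2. Which are gone? None breaks as drawn: C4-C2, triple on the left, is a ring bond on the right. All energies are electronic energies in the gas phase; the two levels differ in how the energy is computed, not in the structures: the geometries are those of B3LYP-D3(BJ)/def2-SVP; a reaction energy is the difference between the separate, relaxed molecules of the two sides. The reaction energy of this step is -78.4 kcal/mol at B3LYP-D3(BJ)/def2-SVP, -70.7 kcal/mol at B3LYP-D3(BJ)/def2-TZVP: the reaction energy shifts by +7.7 kcal/mol. Within the class, over 427 counted steps, shifts run from +7.1 kcal/mol to +9.3 kcal/mol in eight cases of ten, with a median of +8.2 kcal/mol; among those counted, this step lies inside that span. For a further step in this class, the class's rule gives that step's reaction energy at B3LYP-D3(BJ)/def2-TZVP as the one at B3LYP-D3(BJ)/def2-SVP plus 8.2 kcal/mol, give or take 1.1 kcal/mol (how far that span reaches from its median); that margin is on the change of level alone. For this step the rule yields -78.4 kcal/mol plus 8.2 kcal/mol, that is -70.2 kcal/mol, against -70.7 kcal/mol at B3LYP-D3(BJ)/def2-TZVP; the difference, 0.5 kcal/mol, is inside the margin.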